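Student: When someone quotes "the barrier" of a step, which number do they mean?

Tutor: Let us take one step and look at it: `C[C:7](/[CH:8]=[CH:5]\[CH3:9])=[CH:1]\F>>C/[C:7](=[CH:8]/[CH:5]=[CH2:9])[CH2:1]F`. On the left, C1 bears the fluorine and is double-bonded to C7. C7 bears a methyl group and is joined to C8, C8 is double-bonded to C5, and C5 is joined to the methyl carbon C9, which bears H9. On the right, the former H9 is bonded to C1, beside the fluorine, and C9 is a methylene end.

As drawn, from left to right, this step is a [1,5]-sigmatropic hydrogen shift.

H9-C9 breaks and H9-C1 forms. C9-C5 and C8-C7 rise to double bonds, while C5-C8 and C7-C1 drop to single bonds. Now the questions. How high is the saddle point above the reactant? What becomes of that number with each kind of energy? And what becomes of it on the same structures with another method?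

What follows is electronic energy at ωB97M-V/def2-TZVP on geometries from B3LYP-D3(BJ)/def2-SVP in the gas phase, with each barrier counted from the reactant at its lowest located minimum, wherever nothing else is named. On that footing, the step has a barrier of 36.6 kcal/mol in electronic energy above the reactant at its lowest located minimum at ωB97M-V/def2-TZVP//B3LYP-D3(BJ)/def2-SVP in the gas phase.

Now walk through the kinds of energy. Next comes a barrier of 33.6 kcal/mol in electronic energy with zero-point energy above the reactant at its lowest located minimum at ωB97M-V/def2-TZVP//B3LYP-D3(BJ)/def2-SVP in the gas phase. The enthalpy gives a barrier of 32.9 kcal/mol in enthalpy above the reactant at its lowest located minimum at ωB97M-V/def2-TZVP//B3LYP-D3(BJ)/def2-SVP in the gas phase.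

The free energy of activation is the free-energy difference between the saddle point and the reactant. Here the step has a barrier of 34.6 kcal/mol in free energy (harmonic, 1 atm) above the reactant at its lowest located minimum at ωB97M-V/def2-TZVP//B3LYP-D3(BJ)/def2-SVP in the gas phase. The same correction can be read at the level of the geometries: going from electronic energy to free energy (harmonic, 1 atm) at B3LYP-D3(BJ)/def2-SVP in the gas phase lowers the barrier, counted from the reactant at its lowest located minimum, by 2.0 kcal/mol. A different treatment of the low modes brings a barrier of 34.3 kcal/mol in free energy (low modes after Grimme, 1 atm) above the reactant at its lowest located minimum at ωB97M-V/def2-TZVP//B3LYP-D3(BJ)/def2-SVP in the gas phase. The other standard state brings a barrier of 34.6 kcal/mol in free energy (harmonic, 1 M) above the reactant at its lowest located minimum at ωB97M-V/def2-TZVP//B3LYP-D3(BJ)/def2-SVP in the gas phase. With both changes, the step has a barrier of 34.3 kcal/mol in free energy (low modes after Grimme, 1 M) above the reactant at its lowest located minimum at ωB97M-V/def2-TZVP//B3LYP-D3(BJ)/def2-SVP in the gas phase.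

Now keep the structures and change the method. One set of structures, the saddle point and the minima on both sides as optimised at B3LYP-D3(BJ)/def2-SVP, gives a barrier in electronic energy above the reactant at its lowest located minimum in the gas phase of 33.8 kcal/mol at B3LYP-D3(BJ)/def2-SVP, 32.8 kcal/mol at PBE0-D3(BJ)/def2-TZVP, 36.0 kcal/mol at ωB97X-D/6-311+G(d,p), 35.7 kcal/mol at ωB97X-D/def2-SVP and 36.6 kcal/mol at ωB97M-V/def2-TZVP. Two of those entries can also be read as shifts. With B3LYP-D3(BJ)/def2-SVP as the reference, ωB97X-D/def2-SVP//B3LYP-D3(BJ)/def2-SVP gives a barrier, counted from the reactant at its lowest located minimum, that is 1.9 kcal/mol higher, in electronic energy in the gas phase. Likewise, with B3LYP-D3(BJ)/def2-SVP as the reference, ωB97X-D/6-311+G(d,p)//B3LYP-D3(BJ)/def2-SVP gives a barrier, counted from the reactant at its lowest located minimum, that is 2.2 kcal/mol higher, in electronic energy in the gas phase.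

And where does the step lead? The path has a 3.5 kcal/mol reaction energy in electronic energy between the minima at the two ends of the path at B3LYP-D3(BJ)/def2-SVP in the gas phase. It also has a 2.8 kcal/mol reaction energy in electronic energy between the minima at the two ends of the path at ωB97M-V/def2-TZVP//B3LYP-D3(BJ)/def2-SVP in the gas phase.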